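Bonds to make and change in `COC=[C:8]=[O:4].C[C:5](F)=[C:2]=O>>CO/C=[C:8]1/[O:4][C:2](=O)[C@@:5]1(C)F`: C5-C8 is a new bond, C2-O4 is a new bond, C5-C2 drops to a single bond and C8-O4 drops to a single bond. As drawn, from left to right, this step is a [2+2] cycloaddition of two ketenes to a 4-alkylidene beta-lactone (the diketene type).

Nothing in the drawing breaks outright: every heavy atom of both molecules stays in the product, and each of the two changed bonds keeps a single bond between its atoms.

Taking the molecules in turn. The left-hand one, `COC=[C:8]=[O:4]`, is a ketene with a methoxy group on its end carbon, and that end carbon also carries one hydrogen. Its central carbon is C8 and its oxygen is O4, so the double bond used here is the carbon-oxygen one, C8-O4. The carbon-carbon double bond of this ketene stays a double bond as drawn.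

The other molecule, `C[C:5](F)=[C:2]=O`, is a ketene too, but here the double bond used is the carbon-carbon one, C5-C2. C2 is the central carbon, and its own oxygen carries no label and stays on C2. C5 is the end carbon and bears a methyl group and a fluorine.

Now the new connections. C5-C8 joins the end carbon of the fluorinated ketene to the central carbon of the methoxy ketene. C2-O4 joins the central carbon of the fluorinated ketene to the oxygen of the methoxy ketene.

The product is `CO/C=[C:8]1/[O:4][C:2](=O)[C@@:5]1(C)F`. It has a four-membered ring with one oxygen and three carbons. Going round it: C8, O4, C2, C5 and back to C8. C2 is now a carbonyl carbon bonded to O4, which makes the ring a lactone. C5 holds four different groups, namely the methyl group, the fluorine, C2 and C8, and it is drawn as a stereocentre. C8 carries a double bond out of the ring to the carbon with the methoxy group and the hydrogen, and the drawing specifies the configuration of that double bond.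

Counted from the complex of the two partners, the energies are electronic, at B3LYP-D3(BJ)/def2-SVP in the gas phase; how far a bond has come is measured by the share made of its change in Wiberg bond order from end to end of the path. This step's barrier is 14.8 kcal/mol and its reaction energy -42.3 kcal/mol. At the saddle point C5-C8 measures 1.96 Å (bond order 0.40) and C2-O4 measures 2.41 Å (bond order 0.12). The 251 steps of its class, computed alike, have a median of 33% for how far the two forming bonds have come at the saddle point, and eight of ten lie between 26% and 44%; here it is 26% on the mean: this step lies at the lower edge of that span, within a point of its end. Of these steps the half with a reaction energy of -30.8 kcal/mol or under has its saddle points at a median of 28%, the other half at 39%: in this class the bonds have come less far at the saddle points of the more downhill steps; this step is of the more downhill half. Three classes, computed alike and ordered by their median reaction energies, each with that median and, behind it, the median of how far the bonds have come at its saddle points: 166 steps of the kind an intramolecular Diels-Alder reaction: -36.3 kcal/mol, 35%; this step's own class, 251 steps: -30.8 kcal/mol, 33%; 508 steps of the kind a [1,5]-sigmatropic hydrogen shift: -3.4 kcal/mol, 49%. In 97 of every 100 steps of this step's class the bond that stands in C5-C8's place is further along at the saddle point than the one in C2-O4's, in 0 the other way round; in 3 the two are level or no call can be made; in this step C5-C8 is the further along. On a next step of this step's class allow for 11 points to either side of the class's median: eight of ten or more of its steps lie within that; less far the more downhill that next step is.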